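Notes to self on one step. Start with what hangs where in `C1COC([C:3]2=[CH:9][C@H:7]3O[C@@H:2]2[CH:8]=[CH:4]3)O1`: a dioxolane ring, joined through its acetal carbon, sits on C3, right next to the bridgehead C2, while C2, C7, C4, C8 and C9 each carry one hydrogen. On the product side stand acetylene, `[CH:4]#[CH:8]`, and the substituted furan `C1COC([c:3]2[cH:2]o[cH:7][cH:9]2)O1`. The step drawn here, read from left to right, is a retro-Diels-Alder loss of an alkyne from a 7-oxanorbornadiene to a furan. The reactant is a bicycle: bridgeheads C2 and C7 are tied together by the oxygen and by two carbon bridges, one through C3 and C9 and the other through C8 and C4. The carbons of those two bridges and the bridgeheads make up a six-membered carbon ring, and the oxygen link cuts across it. Two bonds break, C2-C8 and C7-C4, and that cuts C4 and C8 free as the two carbons of acetylene. The drawing shows no new bond between atoms that were apart in the reactant. C4-C8 is double in the reactant and triple in acetylene. C3-C9 drops to a single bond, and C2-C3 and C9-C7 each rise to a double bond. C2 and C7 end up as the two furan carbons flanking the oxygen, with C3 and C9 as the other two ring carbons. Reaction energies are differences between the separate, relaxed molecules of the two sides; one set of geometries, optimised at B3LYP-D3(BJ)/def2-SVP, serves both levels; the comparison is of electronic energies in the gas phase. This step's reaction energy reads 12.1 kcal/mol at M06-2X/def2-TZVP and 16.0 kcal/mol at ωB97M-V/def2-TZVP; the shift is +3.9 kcal/mol. Within the class, over 242 counted steps, shifts run from +3.7 kcal/mol to +5.5 kcal/mol in eight cases of ten, with a median of +4.5 kcal/mol; this step is among those counted and lies inside that span. Given a further step of the class, its reaction energy at M06-2X/def2-TZVP plus 4.5 kcal/mol stands for the one at ωB97M-V/def2-TZVP; 1.0 kcal/mol is the margin, as far as that span reaches from the median; the margin is on the shift between the two levels alone, not on how accurate either level is. This step by the rule: 12.1 kcal/mol plus 4.5 kcal/mol comes to 16.6 kcal/mol; at ωB97M-V/def2-TZVP the calculation gives 16.0 kcal/mol, a gap of 0.6 kcal/mol, inside the margin.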